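In `C1C[C:2]([CH3:5])=[C:6]([C:9](C2OCCO2)=[O:3])C1>>C1C[C:2](=[CH2:5])/[C:6](=[C:9](/C2OCCO2)[OH:3])C1`, the bonds that have to be made and broken are H5-O3, which forms, and H5-C5, which breaks. The step drawn here, read from left to right, is a [1,5] sigmatropic shift of hydrogen from a methyl group, cis to the carbonyl group, to the oxygen of an enone or enal, giving a dienol. The reactant `[CH3:5][C:2]1=[C:6]([C:9](=[O:3])C2OCCO2)CCC1` is a ketone built on a cyclopentene ring. The two alkene carbons of that ring are C2 and C6, joined by a double bond. C2 carries the methyl carbon C5, and H5 is one of the three hydrogen atoms of that methyl group. C6 carries the carbonyl carbon C9, which is double-bonded to O3 and also bears a dioxolane ring, attached through the ring carbon that lies between its two oxygen atoms. The chain C5, C2, C6, C9, O3 links the carbon that gives up H5 to the oxygen that receives it. In the product `[CH2:5]=[C:2]1CCC/[C:6]1=[C:9](/[OH:3])C1OCCO1`, C5-C2 rises to a double bond, which makes C5 an exocyclic methylene end on the ring. C2-C6 drops to a single bond, C6-C9 rises to a double bond, and C9-O3 drops to a single bond. O3 now bears the former H5 as a hydroxyl group on C9. Electronic energies in the gas phase, barriers from the reactant at its lowest located minimum; both levels on geometries from B3LYP-D3(BJ)/def2-SVP. At M06-2X/def2-TZVP this step's barrier is 31.8 kcal/mol, at ωB97M-V/def2-TZVP 32.4 kcal/mol: a move by +0.6 kcal/mol. The 225 steps of its class computed alike show +0.5 kcal/mol in the median for that change, eight of ten between +0.2 kcal/mol and +0.8 kcal/mol: this step lies inside that span. For a next step of this class computed alike, add the class's median to its barrier at M06-2X/def2-TZVP and allow 0.3 kcal/mol either way for the barrier at ωB97M-V/def2-TZVP: it held in eight of ten or more of these steps. By themselves this step's two barriers differ by 0.6 kcal/mol; the class's median added gives a sum of 32.3 kcal/mol, 0.1 kcal/mol away: within the allowance. This step belongs to the 225 steps counted.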